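How high is the barrier for this step, and what does its transition state look like?

Let us begin with what the forecaster could see, and what it could not. The forecaster had the drawing and no number from any calculation. Anything it said about energies or distances had to come from the structures alone. The drawing is this: `O=[N+]([O-])c1ccc([C:2]#[N+:8][O-:6])cc1.FC(F)(F)[C:9]#[C:7]C(F)(F)F>>O=[N+]([O-])c1ccc(-[c:2]2[n:8][o:6][c:7](C(F)(F)F)[c:9]2C(F)(F)F)cc1`. As drawn, from left to right, this step is a 1,3-dipolar cycloaddition of a nitrile oxide to an alkyne. Partner A is `O=[N+]([O-])c1ccc([C:2]#[N+:8][O-:6])cc1`, which bears C2, O6 and N8, and partner B is `FC(F)(F)[C:9]#[C:7]C(F)(F)F`, which bears C7 and C9.

Read the structures slowly. In partner A, a benzene ring bears a nitro group across from C2, and C2 is triple-bonded to N8, which carries O6. In partner B, C7 and C9 are joined by a triple bond, and each bears a trifluoromethyl group. Two bonds must form, C2-C9 and O6-C7, and they close a ring of five atoms: C2, N8, O6, C7 and C9. In the product, C2 keeps its nitrophenyl ring, and C7 and C9 keep their trifluoromethyl groups.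

Now follow the forecaster. It reasoned that the two trifluoromethyl groups would make partner B poor in electrons and that the nitro group would lower the orbitals of partner A. It reasoned that this mismatch would weaken the orbital interaction between them. It also thought that an alkyne would pay a price for bending toward the product shape. The forecaster concluded that the barrier would lie above that of a plain nitrile oxide with a simple alkyne.

For the two new bonds, the forecaster mistook C2 for the more nucleophilic end of the dipole, which in a nitrile oxide is the oxygen, and so reasoned that the oxygen end would lag. It assumed that the symmetric alkyne would add no unevenness of its own. It expected C2-C9 to be noticeably shorter than O6-C7 at the transition state. The forecaster judged that the step would release a great deal of energy. It concluded that the transition state would be early, with the forming bonds still long and the alkyne only moderately bent.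

Now to the calculation. Start at the saddle point itself, which it locates with a single imaginary frequency of 347i cm-1. Take the carbon end of the dipole, where the optimised structure has C2-C9 measuring 2.32 Å at the transition state. The forecast of 2.15 Å for C2-C9 is 0.17 Å shorter than the calculated value. On the oxygen side, the optimised structure shows O6-C7 measuring 2.18 Å. The forecast of 2.35 Å for O6-C7 is 0.17 Å longer than the calculated value. For comparison, the finished ring has C2-C9 measuring 1.44 Å at the product end of the path and O6-C7 measuring 1.33 Å.

Distances tell only part of the story, and a convention is needed for the rest. The charges are IAO charges and the bond orders are of Wiberg's kind, in the IAO basis, at B3LYP-D3(BJ)/def2-SVP. Back at the saddle point, the new contacts stand at a bond order of 0.23 for C2-C9 at the transition state and a bond order of 0.23 for O6-C7. Among the bonds already present in the partners, the calculation has a bond order of 1.44 for N8-O6, a bond order of 2.12 for C2-N8 and a bond order of 2.53 for C9-C7. The two forming bonds have made 19% of their change in bond order on average, and at the transition state, C2-C9 and O6-C7 are about equally far along. In the motion across the saddle point, C2-C9 makes up 60% of the stretching of the two forming bonds in the imaginary mode, and O6-C7 makes up 40% of the stretching of the two forming bonds in the imaginary mode. The path has a single stage, with a synchronicity of 1.00 at the transition state. As for the look of the transition state, the blind forecast that the transition state would be early holds: the transition state is early.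

What about the charge on each partner at that point? Here partner A has given up 0.10 e of charge at the transition state, and partner B has taken up 0.10 e of charge at the transition state. For a single atom, compare -0.34 e on O6 at the reactant end of the path with -0.26 e on O6 at the transition state. Among the frontier orbitals, the gap from the HOMO of partner B to the LUMO of partner A at B3LYP-D3(BJ)/def2-SVP, 6.5 eV, is larger than the gap from the HOMO of partner A to the LUMO of partner B at B3LYP-D3(BJ)/def2-SVP, 5.9 eV.

Energies enter now. Their convention comes first: the level is PBE0-D3(BJ)/def2-TZVP//B3LYP-D3(BJ)/def2-SVP in the gas phase, the energies are given in electronic energy and a barrier is counted from the separated molecules, unless something else is named. Distortion and interaction make up the climb. The 14.9 kcal/mol of electronic energy to distort partner A, the 9.4 kcal/mol of electronic energy to distort partner B and the electronic interaction energy of -18.3 kcal/mol between them add up to the barrier of 6.0 kcal/mol in electronic energy above the separated molecules at B3LYP-D3(BJ)/def2-SVP in the gas phase. Of the two partners, the electronic distortion energy of partner B at B3LYP-D3(BJ)/def2-SVP in the gas phase, 9.4 kcal/mol, is smaller than that of partner A, 14.9 kcal/mol. For the step as a whole, the calculation arrives at a reaction energy that comes to -86.1 kcal/mol between the separate, relaxed molecules of the two sides, in electronic energy at PBE0-D3(BJ)/def2-TZVP//B3LYP-D3(BJ)/def2-SVP in the gas phase.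

That leaves your opening question, the height of the climb, for which the calculation arrives at a barrier that comes to 9.9 kcal/mol above the separated molecules, in electronic energy at PBE0-D3(BJ)/def2-TZVP//B3LYP-D3(BJ)/def2-SVP in the gas phase. The blind forecast of 14.0 kcal/mol for the barrier in electronic energy above the separated molecules at PBE0-D3(BJ)/def2-TZVP//B3LYP-D3(BJ)/def2-SVP in the gas phase lies 4.1 kcal/mol over the calculated value.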